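How can a carbon atom that carries an amino group and a hydroxyl group give away its hydrogen and take on an isocyanide carbon in one step?

Good question, and the drawings already tell us a great deal, so we begin there. The reaction is `N[CH2:2]O.C[N+:8]#[C-:7]>>C/[N:8]=[CH:7]\[CH:2](N)O`. On the left, C2 carries the amino group, the hydroxyl group and the hydrogen H2. The other partner is the isocyanide: its terminal carbon C7 is drawn with a formal negative charge and a triple bond to N8, and N8 carries the methyl group and a formal positive charge. On the right, C7 is bonded to both C2 and the former H2, and C7-N8 is drawn as a double bond, with the methyl group still on N8. C2 keeps its amino and hydroxyl groups.

Now list what has to change. C7-H2 forms, C2-C7 forms, and C2-H2 breaks: two new bonds, both ending on C7, and one bond lost. The hydrogen H2 therefore moves from C2 to C7. In the calculation, the three atoms C2, C7 and H2 form a ring at the transition state, and C7-N8 lies outside it.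

That leaves three things to ask. How high is the barrier? Where along the path does the transition state lie? And do the bonds change together or one after the other?

To follow the answers we need two conventions. By bond order is meant the Wiberg bond order in the IAO basis, by charge the IAO charge. Barriers are counted from the complex of the two partners; unless something else is named they are given in electronic energy, in the gas phase, at B3LYP-D3(BJ)/def2-SVP.

Begin with the three atoms of that ring, near the start of the stretch in which the bonds change. At 1% of the stretch of the path in which the bonds change the electronic energy at B3LYP-D3(BJ)/def2-SVP in the gas phase is 10.8 kcal/mol above the complex of the two partners, with C7-H2 at 1.88 Å (bond order 0.06), C2-C7 at 2.92 Å (0.03), C2-H2 at 1.09 Å (0.88).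

Now go to the transition state itself, and ask where it lies. The transition state lies at 62% of the stretch of the path in which the bonds change, and judged by how far the bond changes have come, the transition state is late. Its height is the barrier: the calculation gives a barrier of 70.1 kcal/mol in electronic energy above the complex of the two partners at B3LYP-D3(BJ)/def2-SVP in the gas phase, and right beside it stands a barrier of 78.8 kcal/mol in electronic energy above the complex of the two partners at ωB97M-V/def2-TZVP//B3LYP-D3(BJ)/def2-SVP in the gas phase.

Next comes the matter of sequence. The path has a single stage. Bond by bond, C7-H2 reaches half of its change at 49% of the stretch of the path in which the bonds change, C2-H2 reaches half of its change at 49% of that stretch, and C2-C7 reaches half of its change at 56% of that stretch. Compare the bonds once more: at the transition state, C7-H2 is further along than C2-C7, and at the transition state, C2-H2 is further along than C2-C7.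

Now look again at the ring of C2, C7 and H2 at the transition state. At 62% of the stretch of the path in which the bonds change the electronic energy at B3LYP-D3(BJ)/def2-SVP in the gas phase is 70.1 kcal/mol above the complex of the two partners, with C7-H2 at 1.09 Å (bond order 0.84), C2-C7 at 2.27 Å (0.56), C2-H2 at 1.74 Å (0.09). At 62% of that stretch the path is not yet at its end: the energy there lies 83.1 kcal/mol above the minimum at the product end of the path. The reaction has a -13.0 kcal/mol reaction energy in electronic energy between the minima at the two ends of the path at B3LYP-D3(BJ)/def2-SVP in the gas phase.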